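`C[C:6](C)=[CH:3][C:2](=[O:5])[NH:8]C`

Both amides carry two methyl groups on C6, which is double-bonded to C3. C3 is joined to the carbonyl carbon C2, and C2 bears O5 and N8. N8 carries a hydrogen and the one group that varies: a methyl group in the methyl member `C[NH:8][C:2](=[O:5])[CH:3]=[C:6](C)C`, a hydroxy group in the hydroxy member `C[C:6](C)=[CH:3][C:2](=[O:5])[NH:8]O`. In the step N8-C6 forms and N8-C2 breaks, while C2-C3 rises to a double bond and C6-C3 drops to a single bond. The products are `C[NH:8][C:6](C)(C)[CH:3]=[C:2]=[O:5]` and `C[C:6](C)([CH:3]=[C:2]=[O:5])[NH:8]O`. The varied group therefore stands directly on an atom that gains one bond and loses another. At the transition state four atoms form a ring, N8, C2, C3 and C6, and O5 with its bond to C2 lies outside it.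

From the structures one would expect the methyl group to push the nitrogen lone pair more strongly into the carbonyl, and that would give N8-C2 double-bond character to be given up on the way to the transition state. The forecaster reasoned that the electronegative oxygen of the hydroxy group would pull density from N8 and weaken the delocalisation into the carbonyl, and that N8-C2 would then be easier to stretch. The forecaster thought that the oxygen lone pair next to N8 would help N8-C6 form. The forecaster argued that a contact from the hydroxyl hydrogen to O5 in the reactant would stabilise the starting point and cancel part of the gain. The forecaster concluded that the hydroxy member would keep the lower barrier, and that a gap between the two barriers would remain.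

The level is ωB97M-V/def2-TZVP//B3LYP-D3(BJ)/def2-SVP in the gas phase and the energies are given in electronic energy, unless something else is named; a barrier is counted from the minimum at the reactant end of the path. On the order of the two barriers, the blind forecast that the hydroxy member would have the lower barrier holds: the barrier in electronic energy above the minimum at the reactant end of the path at ωB97M-V/def2-TZVP//B3LYP-D3(BJ)/def2-SVP in the gas phase for the methyl member, 56.4 kcal/mol, is higher than that for the hydroxy member, 49.0 kcal/mol. The blind forecast of 2.5 kcal/mol for the gap by which the hydroxy member would lie below the other, both barriers taken in electronic energy above the minimum at the reactant end of the path at ωB97M-V/def2-TZVP//B3LYP-D3(BJ)/def2-SVP in the gas phase, came out 4.9 kcal/mol too small. Passing from the methyl group to the hydroxy group on N8, the barrier in electronic energy above the minimum at the reactant end of the path at ωB97M-V/def2-TZVP//B3LYP-D3(BJ)/def2-SVP in the gas phase of the hydroxy member lies 7.4 kcal/mol below that of the methyl member.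

The charges are IAO charges and the bond orders are of Wiberg's kind, in the IAO basis, at B3LYP-D3(BJ)/def2-SVP. The group stands on N8. The next bonds to ask about are the two at that atom, N8-C6 and N8-C2. N8-C6 is further along than N8-C2 at the transition state of the methyl member. N8-C6 is further along than N8-C2 at the transition state of the hydroxy member, and the transition state is early in both members. Across the two structures, the two members are about the same in the mean share of their change in bond order that the two forming and breaking bonds have made, the charge on C6 and the charge on C2, all at the transition state. At N8 itself, the charge on N8 at the transition state of the methyl member, -0.28 e, is more negative than that at the transition state of the hydroxy member, -0.09 e. For the evenness of the bond changes, the methyl member shows a synchronicity of 0.77 at the transition state of the methyl member, and the hydroxy member shows a synchronicity of 0.72 at the transition state of the hydroxy member. At the product end of the path, the reaction energy in electronic energy between the minima at the two ends of the path at ωB97M-V/def2-TZVP//B3LYP-D3(BJ)/def2-SVP in the gas phase for the methyl member, 23.0 kcal/mol, is higher than that for the hydroxy member, 17.1 kcal/mol.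

The geometry step yields barriers of its own for the same two saddle points. The methyl member has a barrier for the methyl member of 56.1 kcal/mol in electronic energy above the minimum at the reactant end of the path at B3LYP-D3(BJ)/def2-SVP in the gas phase. The hydroxy member has a barrier for the hydroxy member of 49.0 kcal/mol in electronic energy above the minimum at the reactant end of the path at B3LYP-D3(BJ)/def2-SVP in the gas phase.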